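A forecaster handed this step sees structures and no numbers: the atoms, the bonds that change, the level of theory and the medium are in view, while every energy, length and charge of the calculation stays hidden. The reaction as drawn is `CC[C:9](=O)[O:1]/[CH:3]=[N:6]/C[Si](C)(C)C>>CC[C:9](=O)[N:6](C[Si](C)(C)C)[CH:3]=[O:1]`. The step drawn here, read from left to right, is a Mumm rearrangement.

On the left side, C9 is the carbonyl carbon of a propanoyl group and is bonded to O1. O1 is bonded in turn to C3, which carries one hydrogen and is joined to N6 by a double bond. N6 bears a trimethylsilylmethyl group. On the right side, C9 is bonded to N6, and C3 is joined to O1 by a double bond. The propanoyl group has thus moved from O1 to N6. N6-C9 forms and O1-C9 breaks, while C3-O1 rises to a double bond and C3-N6 drops to a single bond. The reactant has one carbon-oxygen double bond and one carbon-nitrogen double bond; the product has two carbon-oxygen double bonds and no carbon-nitrogen double bond. Three questions arise from this reading: how high the barrier is, how long the two bonds are at the transition state, and where that point lies between the two ends.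

The forecaster pictured the lone pair of N6 adding to C9 while O1-C9 loosened. The pi bond between C3 and N6 would slide across to become the double bond between C3 and O1. The forecaster reasoned that a poorly aligned lone pair and the absence of outside assistance would make this shift costly. The forecaster thought the product would lie below the reactant; it thought that this would trim the barrier slightly. The forecaster expected N6-C9 and O1-C9 to be stretched to roughly the same extent at the transition state. It reasoned that N6-C9 would be a little shorter than O1-C9 because the nitrogen would be the better nucleophile and C9 would be partly tetrahedral. The forecaster concluded from this balance of making and breaking that the transition state would lie roughly midway and count as central.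

The calculation now takes up the same questions in turn. For all that follows, unless the sentence names something else, read every energy as electronic energy at ωB97X-D/def2-TZVP on geometries from B3LYP-D3(BJ)/def2-SVP in the gas phase and every barrier as measured from the minimum at the reactant end of the path. The path runs in one stage. The step as a whole comes with a reaction energy of -18.3 kcal/mol at ωB97X-D/def2-TZVP//B3LYP-D3(BJ)/def2-SVP in the gas phase, in electronic energy, between the minima at the two ends of the path. How high is the climb on the way? The calculation gives a barrier of 19.2 kcal/mol at ωB97X-D/def2-TZVP//B3LYP-D3(BJ)/def2-SVP in the gas phase, in electronic energy, above the minimum at the reactant end of the path. The blind forecast of 29.0 kcal/mol for the barrier in electronic energy above the minimum at the reactant end of the path at ωB97X-D/def2-TZVP//B3LYP-D3(BJ)/def2-SVP in the gas phase was 9.8 kcal/mol too high.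

The optimised saddle point has a single imaginary frequency of 384i cm-1. Both bonds drawn as changing take part in this motion: N6-C9 makes up 42% of the stretching of the two forming and breaking bonds in the imaginary mode, and O1-C9 makes up 58% of the stretching of the two forming and breaking bonds in the imaginary mode. How long are these two bonds? The bond that breaks starts from an O1-C9 distance of 1.40 Å at the reactant end of the path. The computed geometry then has an O1-C9 distance of 1.77 Å at the transition state. The forecast of 1.95 Å for O1-C9 was 0.18 Å too long. The bond that forms ends up with an N6-C9 distance of 1.41 Å at the product end of the path. For this bond the saddle-point geometry holds an N6-C9 distance of 1.90 Å at the transition state. The forecast of 1.90 Å for N6-C9 was exactly right, which counts as a hit.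

Turning to the electronic structure, the bond orders are of Wiberg's kind, in the IAO basis and the charges are IAO charges, at B3LYP-D3(BJ)/def2-SVP. The two bonds drawn as forming and breaking show N6-C9 with a bond order of 0.43 at the transition state and O1-C9 with a bond order of 0.48. The bonds at C3 carry C3-O1 with a bond order of 1.31 and C3-N6 with a bond order of 1.60. What happens to the charges on the atoms that exchange partners? The oxygen atom passes from O1 with a charge of -0.32 e at the reactant end of the path to O1 with a charge of -0.43 e at the transition state. The nitrogen atom passes from N6 with a charge of -0.32 e at the reactant end of the path to N6 with a charge of -0.27 e at the transition state. The acyl carbon passes from C9 with a charge of 0.53 e at the reactant end of the path to C9 with a charge of 0.50 e at the transition state. How far have the bonds come? In the calculation, N6-C9 stands at 39% of its change in bond order, and O1-C9 stands at 50% of its change in bond order. The two forming and breaking bonds have made 45% of their change in bond order on average. As to the position of the transition state, the blind forecast that the transition state would be central holds: the transition state is central.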